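I start with what is drawn. Here is the reaction: `C[C:7](/[CH:5]=[CH:4]/c1c(F)c(F)c(F)c(F)c1F)=[N+:3]=[N-:9]>>C[C:7]1=[CH:5][C@@H:4](c2c(F)c(F)c(F)c(F)c2F)[N:9]=[N:3]1`. I take the left side. C7 carries a methyl group. C7 is joined to N3, and N3 is joined to N9, the end atom of the diazo group. N3 has the formal plus charge and N9 the formal minus charge. C7 also holds the vinyl chain through C5. C5 carries one hydrogen, and a double bond joins it to C4. C4 carries one hydrogen and the pentafluorophenyl group. Every ring carbon of that group bears a fluorine, except the one attached to C4.

Now the right side. The product holds a five-membered ring. I walk round it by labels: C7, C5, C4, N9, N3, and back to C7. The methyl group sits on C7. The pentafluorophenyl group sits on C4, and C4 is drawn as a stereocentre. One bond forms, C4-N9, and it closes the ring. C5-C7 rises to a double bond. C4-C5 drops to a single bond, and so does N3-C7. I commit to that list of changes.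

The step drawn here, read from left to right, is a 1,5-electrocyclisation of a vinyldiazo compound to a 3H-pyrazole.

I will follow this by numbers, so I fix my terms. By bond order is meant the Wiberg bond order in the IAO basis. Energies are given in electronic energy at B3LYP-D3(BJ)/def2-SVP in the gas phase and a barrier is counted from the minimum at the reactant end of the path, unless something else is named. Along the path the bonds change in one stage.

Now I look at the atoms C4 and N9. 24% of the way along the stretch of the path in which the bonds change, the electronic energy at B3LYP-D3(BJ)/def2-SVP in the gas phase lies 21.0 kcal/mol above the minimum at the reactant end of the path; C4-N9 measures 2.39 Å (bond order 0.25).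

Where does the transition state lie? The transition state lies at 37% of the stretch of the path in which the bonds change.

How far has the forming bond come at that point? At the transition state the forming bond stands at 34% of its change in bond order; under 40% counts as early and over 60% as late, so it is early; the per cent of the stretch measures something else, the place on the way.

How high is the barrier? The calculation puts the climb at a 22.2 kcal/mol barrier at B3LYP-D3(BJ)/def2-SVP in the gas phase, in electronic energy, above the minimum at the reactant end of the path. Right beside it stands a 22.5 kcal/mol barrier at ωB97M-V/def2-TZVP//B3LYP-D3(BJ)/def2-SVP in the gas phase, in electronic energy, above the minimum at the reactant end of the path.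

I go back to C4 and N9 and look at them again, on the far side of the saddle point. 75% of the way along the stretch of the path in which the bonds change, the electronic energy at B3LYP-D3(BJ)/def2-SVP in the gas phase lies 14.9 kcal/mol above the minimum at the reactant end of the path; C4-N9 measures 1.81 Å (bond order 0.76).

The point at 75% of that stretch is not the path's end: its energy stands 16.3 kcal/mol above the minimum at the product end of the path. For the whole step, the calculation gives a -1.4 kcal/mol reaction energy at B3LYP-D3(BJ)/def2-SVP in the gas phase, in electronic energy, between the minima at the two ends of the path. B3LYP-D3(BJ)/def2-SVP puts this step's reaction energy too high: on the same geometries ωB97M-V/def2-TZVP gives -11.8 kcal/mol.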